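The forecaster had the two drawn structures, the list of bonds that change, and the method to be used; it had no energy, no geometry and no frequency. The starting material `C1O[C@H:6]2C[C@H:5]2[O:2]1` is a bicycle in which a three-membered carbon ring shares one edge, C6-C5, with a ring that holds two oxygens. Both carbons of that shared edge carry an oxygen, and C5 also carries H5. In the product `[C-:5]1=[O+:2]CO[CH2:6]C1` the small ring is gone. C6-C5 breaks, C5-H5 breaks, and C6-H5 forms, so C6 becomes a methylene group. C5 is left with two neighbours only, the ring methylene and O2, and it is drawn with a negative formal charge next to a positive O2.

The forecaster reasoned that the drawn product is a carbene at C5 supported by the lone pair of O2. It reasoned that the reverse step would be an insertion of this carbene into a carbon-hydrogen bond, and that such insertions should cost little. The forecaster concluded that the forward direction should therefore be a steep climb, and that the transition state should look like the product. In the forecaster's view the opening of the small ring and the help from O2 would take something off the cost. It still expected the making of a two-coordinate carbon out of two ordinary single bonds to be expensive. For the geometry it expected C6 and C5 to be already well apart at the top, and it expected H5 to have gone over to C6 for the greater part.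

Now to the optimised saddle point, starting with the hydrogen. H5 begins with C5-H5 at 1.09 Å at the reactant end of the path. The saddle point has C6-H5 at 1.32 Å at the transition state and C5-H5 at 1.41 Å. On the new bond to hydrogen: the forecast of 1.35 Å for C6-H5 was 0.03 Å too long, which counts as a hit. Once the step is over the calculation has C6-H5 at 1.10 Å at the product end of the path.

The next question is how wide the shared edge of the small ring has opened. It starts with C6-C5 at 1.49 Å at the reactant end of the path, and the top of the path shows C6-C5 at 1.94 Å at the transition state. The forecast of 2.15 Å for C6-C5 was 0.21 Å too long.

What moves at the top can be read from the vibration that carries the molecule over. There is a single imaginary frequency of 1098i cm-1. Within that motion, of the stretching of the three forming and breaking bonds in the imaginary mode, C6-H5 makes up 50%, and of the stretching of the three forming and breaking bonds in the imaginary mode, C5-H5 makes up 49%. For the carbon-carbon edge, of the stretching of the three forming and breaking bonds in the imaginary mode, C6-C5 makes up 1%.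

How far each bond has come is a matter of bond orders, and here the charges are IAO charges and the bond orders are of Wiberg's kind, in the IAO basis, at B3LYP-D3(BJ)/def2-SVP. At the saddle point C6-H5 has covered 50% of the way to its product bond order at the transition state, C5-H5 has covered 55% of the way to its product bond order, and C6-C5 has covered 58% of the way to its product bond order. O2 takes part as well, with an O2-C5 bond order of 1.17. As for the course of the path, along the path the bonds change in one stage. Over the set, the three forming and breaking bonds have made 54% of their change in bond order on average at the transition state. Concerning where the top lies between the two ends, the blind forecast that the transition state would be late does not hold: this is a central transition state.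

Last comes the cost. A word on the convention: barriers are counted from the minimum at the reactant end of the path; unless something else is named they are given in electronic energy, in the gas phase, at ωB97M-V/def2-TZVP//B3LYP-D3(BJ)/def2-SVP. The carbene end of the path is reached with a reaction energy of 30.4 kcal/mol in electronic energy between the minima at the two ends of the path at ωB97M-V/def2-TZVP//B3LYP-D3(BJ)/def2-SVP in the gas phase. The climb to the saddle point comes out as a 58.2 kcal/mol barrier in electronic energy above the minimum at the reactant end of the path at ωB97M-V/def2-TZVP//B3LYP-D3(BJ)/def2-SVP in the gas phase. Set against that number, the blind forecast of 62.0 kcal/mol for the barrier in electronic energy above the minimum at the reactant end of the path at ωB97M-V/def2-TZVP//B3LYP-D3(BJ)/def2-SVP in the gas phase was 3.8 kcal/mol too high.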